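Bonds to make and break in `C[C@H:8](c1ccco1)[C:3](=O)[CH:5]=[N+:4]=[N-:2]>>C[C@H:8](c1ccco1)[CH:5]=[C:3]=O.[N:4]#[N:2]`: C8-C5 forms, while C8-C3 and C5-N4 break. That is one bond made and two lost, and the two nitrogens leave as `[N:4]#[N:2]`. Two further bonds change order as drawn: C3-C5 rises to a double bond, and N4-N2, drawn double in the reactant, is triple in the free nitrogen molecule. Note for later: this is a Wolff rearrangement, the diazo ketone `C[C@@H](C(=O)C=[N+]=[N-])c1ccco1` going to the ketene `C[C@@H](C=C=O)c1ccco1`.

Now atom by atom. In the reactant C3 is the carbonyl carbon, with its oxygen, C8 and C5 as neighbours. C5 carries one hydrogen and is bonded to C3 and N4. N4 bears the formal plus charge and N2, at the end of the chain, the formal minus charge. C8 is the stereocentre: it bears a hydrogen, a methyl group, the furan ring and C3. The furan is a five-membered ring with one oxygen, attached through the carbon next to that oxygen, and nothing in the ring changes as drawn.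

On the product side the neighbours are reshuffled. C8 has C5 where it had C3, and its hydrogen, methyl group and furan ring stay on it; the stereocentre is drawn with the same sense on both sides of the arrow. C3 ends with two neighbours, its oxygen and C5, doubly bonded to both. C5 keeps its hydrogen and has C8 in the place of N4. The chain reads C8, C3, C5 in the reactant and C8, C5, C3 in the product. Both products are neutral as drawn, with no formal charges left.

How high is the saddle point of this change?

No structure was relaxed in a solvent: each number there rests on single points at the gas-phase geometries and is set against the gas phase; energies are electronic, at B3LYP-D3(BJ)/def2-SVP, the barrier counted from the minimum at the reactant end of the path; 0.5 kcal/mol or less counts as about the same. For the migration of C8 from C3 to C5 the calculation gives a barrier of 43.0 kcal/mol in the gas phase. The furan ring stands on C8 in reactant and product alike. In the conductor-like model acetonitrile lowers the barrier by 0.6 kcal/mol and toluene lowers it by 0.3 kcal/mol: the second counts as about the same as in the gas phase. The oxygen on C3 stays bonded to it on both sides of the arrow. In SMD acetonitrile lowers the barrier by 0.1 kcal/mol and toluene raises it by 0.6 kcal/mol: the first counts as about the same as in the gas phase. For toluene SMD leaves the barrier 0.9 kcal/mol above the conductor-like model's, the larger of the two gaps between the models. Charges are IAO charges. The labelled atoms are C8, the carbon with the methyl group and the furan ring; C3, the carbonyl carbon; C5, the diazo carbon; and N4 and N2, the two diazo nitrogens; at them C8-C5 forms, C8-C3 and C5-N4 break, C3-C5 rises to a double bond and N4-N2 goes from double to triple as drawn. Signs aside, the labelled atoms bear 0.37 e less charge at the transition state than at the reactant end of the path. In every 100 steps computed alike whose labelled atoms bear over 0.10 e less charge, signs aside, at the transition state, acetonitrile in the conductor-like model lowers the barrier in 31, raises it in 33 and leaves it about the same in 36: this step belongs to the 31 with the lower barrier; in SMD acetonitrile leaves this step's barrier about the same. On the same geometries the more reliable ωB97M-V/def2-TZVP gives this step a gas-phase barrier of 35.1 kcal/mol.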